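What happens when the fluorophenyl nitrile oxide meets the alkene of the substrate, and how much energy does that cost?

Let us begin with the drawing: `c1c(ccs1)-c1c(nc(o1)-c1ccc(F)cc1)C[CH:7]=[CH2:6].[N+:4]([O-:5])#[C:2]c1ccc(F)cc1>>c1c(csc1)-c1oc(nc1C[C@@H:7]1[O:5][N:4]=[C:2]([CH2:6]1)c1ccc(cc1)F)-c1ccc(cc1)F`.

Look at the substrate. C6 is the methylene end of the terminal alkene. C7, the other alkene carbon, carries one hydrogen and a methylene group that joins it to an oxazole ring. That ring also bears a fluorophenyl group and a thiophene ring. Now look at the fluorophenyl nitrile oxide. C2 carries the second fluorophenyl ring and is triply bonded to N4. N4 bears a formal positive charge and O5 a formal negative charge.

In kind, the step is a cycloaddition of a nitrile oxide to a terminal alkene.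

Two bonds form, C6-C2 and C7-O5, and as drawn none breaks. In the product, C6-C7 is a single bond and C2-N4 is a double bond. The product holds a new five-membered ring.

That leaves several open questions. How long are the two new bonds at the transition state? What are their bond orders there, and what has become of the bonds that lose order? Which partner gives electrons? How high does the barrier lie, and where does the step finish? OrbMol v2 (a neural network potential) produced both energies and geometries. The potential was trained to match ωB97M-V/def2-TZVPD. A small network trained on like steps at the potential's target DFT level corrected both geometries and energies.

Take the lengths to begin with. The saddle point shows C6-C2 at 2.15 Å and C7-O5 at 2.29 Å. Set beside these stand a C6-C2 distance of 1.51 Å at the end of the path and a C7-O5 distance of 1.44 Å at the path's end.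

Now the bond orders: charges and Wiberg bond orders are from GFN2-xTB. For the two new bonds, the saddle point has a C6-C2 bond order of 0.27 in the transition structure and a C7-O5 bond order of 0.19. Among the bonds present in the reactants, the same structure has a C6-C7 bond order of 1.68, a C2-N4 bond order of 2.04 and an N4-O5 bond order of 1.39.

As for which partner gives electrons, the substrate has given up electron density at the saddle point, and the fluorophenyl nitrile oxide has taken up electron density at the saddle point.

That brings us to the energies.

Here, barriers count from the complex of the two partners, in gas-phase electronic energy.

For the climb to the saddle point, the calculation yields an activation barrier of 18.9 kcal/mol. The step as a whole carries an energy change of -43.5 kcal/mol between the path's two minima. Just one starting conformer and arrangement of the partners was followed.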